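`COC(OC)[C@@H:8]1[C:3](=O)[CH:7]=[C:1]1Cl`

Which of the bonds C3-C8, C3-C7, C1-C8 and C7-C1 have to be made or broken in `COC(OC)[C@@H:8]1[C:3](=O)[CH:7]=[C:1]1Cl>>COC(OC)/[CH:8]=[C:1](/Cl)[CH:7]=[C:3]=O`, and what reaction energy does the step have? The step drawn here, read from left to right, is an electrocyclic ring opening of a cyclobutenone to a vinylketene. The bond that breaks is C3-C8, the ring bond between the carbonyl carbon C3 and the saturated ring carbon C8. C3-C7 rises to a double bond, C1-C8 rises to a double bond, and C7-C1 drops to a single bond. No pair of atoms that stand apart in the reactant becomes bonded in the product. The reactant is a four-membered carbocycle holding a ketone and one ring double bond. The product is an open chain, with a ketene unit at one end and the dimethoxymethyl group at the other. At the reacting atoms, C8 carries that dimethoxymethyl group and a hydrogen, C1 carries the chlorine, C7 carries a hydrogen, and C3 carries the oxygen. C8 is a stereocentre in the reactant and an alkene carbon in the product. C3 becomes the central carbon of the ketene, doubly bonded to both C7 and the oxygen. As drawn, the chlorine on C1 stands trans to the dimethoxymethyl group on C8 across the new C1-C8 double bond. In this class one molecule becomes another; both reaction energies are differences between the reactant and the product, each at its lowest located minimum, product side less reactant side; the level is B3LYP-D3(BJ)/def2-SVP in the gas phase, for geometries and harmonic frequencies too. For this step the calculation gives a reaction energy of -3.5 kcal/mol in electronic energy and of -4.6 kcal/mol with zero-point energy: its correction is -1.1 kcal/mol. The correction is a change in zero-point energy, the energy that every vibration keeps even at absolute zero: no molecule is gained or lost here, so the correction reflects stiffer or softer vibrations, not more or fewer of them. Leaving the class aside and counting all 14,077 computed steps in which one molecule becomes another, none larger than 26 non-hydrogen atoms, the corrections have their median at 0.0 kcal/mol; -0.9 kcal/mol to +1.8 kcal/mol holds four in five; so a step of no known class is estimated by its electronic reaction energy unchanged, with 1.8 kcal/mol as the margin. Counting this class alone, 919 steps give a median correction of -1.0 kcal/mol, four in five between -1.3 kcal/mol and -0.6 kcal/mol; the step told here stands inside that range. The finer rule puts the reaction energy with zero-point energy of a further step of the class at its electronic reaction energy less 1.0 kcal/mol, margin 0.4 kcal/mol, that range's farthest reach from its median; neither margin says how accurate a reaction energy is at this level: each measures the spread of the correction. On this step the coarser rule adds nothing: -3.5 kcal/mol against -4.6 kcal/mol computed, 1.1 kcal/mol apart, inside the coarser rule's margin of 1.8 kcal/mol. The class's rule on this step: -3.5 kcal/mol less 1.0 kcal/mol gives -4.5 kcal/mol, 0.1 kcal/mol from the computed -4.6 kcal/mol, inside the class's margin of 0.4 kcal/mol; on this step the class's rule is the closer of the two.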